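In `CS[C:9](=[S:6])[O:7][CH2:3][CH2:5]C#N` the carbon C9 carries a methylthio group, a double bond to the sulfur S6 and a single bond to the oxygen O7. O7 is bonded to the methylene carbon C3, and C3 to C5. C5 bears a cyano group and the hydrogen H5.

Which bonds have to change to reach `CS[C:9](=[O:7])[SH:6]` and `[CH2:3]=[CH:5]C#N`? H5-C5 breaks and H5-S6 forms, so the hydrogen passes from carbon to sulfur. C3-O7 breaks, which sets the two fragments apart. C5-C3 rises to a double bond, O7-C9 rises to a double bond, and C9-S6 drops to a single bond. Written out whole, the step is `CS[C:9](=[S:6])[O:7][CH2:3][CH2:5]C#N>>CS[C:9]([SH:6])=[O:7].N#C[CH:5]=[CH2:3]`.

What shape do the reacting atoms take at the saddle point? There H5, C5, C3, O7, C9 and S6 form a ring of six atoms. The saddle point and the minima on both sides were optimised at B3LYP-D3(BJ)/def2-SVP in the gas phase; each of the other levels is a single point on those geometries.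

How high is the barrier, and how does the number move when the level is changed? A convention is needed before any energy is named: unless something else is named, an energy here is an electronic energy at B3LYP-D3(BJ)/def2-SVP in the gas phase, and a barrier is counted from the reactant at its lowest located minimum.

What does the dispersion term do to the climb? The calculation gives a direct answer: at B3LYP-D3(BJ)/def2-SVP, in electronic energy, the D3(BJ) dispersion term moves the barrier, counted from the reactant at its lowest located minimum, by 0.2 kcal/mol, which counts as about the same.

What happens on going to the second functional with the basis set kept? According to the calculation, in electronic energy in the gas phase, the change from B3LYP-D3(BJ)/def2-SVP to ωB97M-V/def2-SVP//B3LYP-D3(BJ)/def2-SVP raises the barrier, counted from the reactant at its lowest located minimum, by 6.7 kcal/mol.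

And with the other basis set? Here the calculation finds that in electronic energy in the gas phase, the change from B3LYP-D3(BJ)/def2-SVP to ωB97M-V/def2-TZVP//B3LYP-D3(BJ)/def2-SVP raises the barrier, counted from the reactant at its lowest located minimum, by 5.5 kcal/mol.

Now the barriers themselves, in the same order of levels. The calculation finds that, with the saddle point and the minima on both sides kept as optimised at B3LYP-D3(BJ)/def2-SVP, the barrier in electronic energy above the reactant at its lowest located minimum in the gas phase comes to 39.3 kcal/mol at B3LYP-D3(BJ)/def2-SVP, 39.2 kcal/mol at B3LYP/def2-SVP, 46.0 kcal/mol at ωB97M-V/def2-SVP and 44.8 kcal/mol at ωB97M-V/def2-TZVP.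

What does the step cost or return between its two sides? At the geometry's own level the calculation gives a reaction energy in electronic energy between the separate, relaxed molecules of the two sides at B3LYP-D3(BJ)/def2-SVP in the gas phase that comes to 13.8 kcal/mol. With the dispersion term left out it gives a reaction energy in electronic energy between the separate, relaxed molecules of the two sides at B3LYP/def2-SVP//B3LYP-D3(BJ)/def2-SVP in the gas phase that comes to 8.4 kcal/mol. The next level in the order yields a reaction energy in electronic energy between the separate, relaxed molecules of the two sides at ωB97M-V/def2-SVP//B3LYP-D3(BJ)/def2-SVP in the gas phase that comes to 17.2 kcal/mol. The remaining level yields a reaction energy in electronic energy between the separate, relaxed molecules of the two sides at ωB97M-V/def2-TZVP//B3LYP-D3(BJ)/def2-SVP in the gas phase that comes to 12.2 kcal/mol.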